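Start from the bonds in `CC[C@@H:2](CC(C)C)[C:6](=O)[CH:8]=[N+:7]=[N-:1]>>CC[C@@H:2](CC(C)C)[CH:8]=[C:6]=O.[N:7]#[N:1]`: C8-N7 breaks and sends N7 and N1 away as a separate molecule, C2-C6 breaks, and C2-C8 forms, moving the saturated carbon C2 off the carbonyl carbon C6 and onto its neighbour C8. Two bonds break and one forms, all in this one step. The reactant is an open-chain diazoketone with no ring anywhere in the drawing. C6 is the ketone carbon, double-bonded to its oxygen and flanked by C2 and C8. C8 carries one hydrogen and the diazo unit, with a positive formal charge drawn on N7 and a negative one on the terminal N1. C2, the migrating carbon, is a stereocentre as drawn and carries one hydrogen, an ethyl group and an isobutyl group. The organic product is a ketene: C6-C8 rises to a double bond, C6 now bears two double bonds, one to its oxygen and one to C8, and C8 bears its hydrogen and C2. The other product is dinitrogen, with N7-N1 drawn as a triple bond and no formal charges.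

The numbers of 47 reactions of our own computing, each, as drawn, a Wolff rearrangement, stand together on a card (a summary in numbers, counted over reactions of one class) of this reaction's class; all of them start from a diazoketone whose carbonyl carbon is bound to a CH2 group or a saturated CH group. All energies here are electronic, at ωB97M-V/def2-TZVP//B3LYP-D3(BJ)/def2-SVP in the gas phase, and a barrier is measured from the minimum at the reactant end of the path. 33.9 kcal/mol is the card's median barrier, and 32.7 kcal/mol to 37.0 kcal/mol holds eight of ten of its barriers. Tried on its own members, each left out in turn, the median of the others misses the calculated barrier by 1.4 kcal/mol on the mean; 81% of these estimates lie within two kcal/mol. Made without this reaction, the estimate is 33.9 kcal/mol. This reaction's calculated barrier is 33.7 kcal/mol. Against the card's middle eight tenths this barrier lies inside the span. The estimate missed by 0.2 kcal/mol, too high; that is smaller than the card's mean error of 1.4 kcal/mol. At the saddle point, for C2-C8 eight of ten of the card's reactions have 2.21 Å to 2.28 Å, the card estimates 2.24 Å, and the calculation gives 2.25 Å; for C2-C6 eight of ten of the card's reactions have 1.59 Å to 1.66 Å, the card estimates 1.61 Å, and the calculation gives 1.61 Å; for C8-N7 eight of ten of the card's reactions have 2.09 Å to 2.22 Å, the card estimates 2.16 Å, and the calculation gives 2.09 Å.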